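Which bonds have to be made and broken in `C[N+:6](=[CH2:3])[N-:2]C(=O)C(F)(F)F.CNC(=O)[CH:5]=[CH2:1]>>CNC(=O)[C@H:5]1[CH2:3][N:6](C)[N:2](C(=O)C(F)(F)F)[CH2:1]1`, and what is the barrier of this step? The step drawn here, read from left to right, is a 1,3-dipolar cycloaddition of an azomethine imine to an alkene. Two bonds have to be made: C3-C5 and N2-C1. C3-N6 drops to a single bond, and C5-C1 drops to a single bond. The dipole is a chain of three atoms, C3, N6 and N2. C3 is a methylene end, double-bonded to N6. N6 carries the formal positive charge and a methyl group. N2 carries the formal negative charge and a trifluoroacetyl group, in which a carbonyl carbon joins N2 to the trifluoromethyl group. The alkene is a secondary amide. C1 is its methylene end, and C5 bears one hydrogen and the methylcarbamoyl group, whose nitrogen has one methyl group and one hydrogen. Neither C3 nor C1 carries a substituent beyond its two hydrogens. The product has a new ring of five atoms and no formal charges. In it, N2 is an amide nitrogen that bears the trifluoroacetyl group, N6 is an amine nitrogen that bears the methyl group, C3 and C1 are ring methylene groups, and C5 is a ring carbon drawn with one configuration, bearing the methylcarbamoyl group. Barriers from the separated molecules, in electronic energy, in the gas phase, on geometries optimised at B3LYP-D3(BJ)/def2-SVP. The transition state computed for this step is the exo one. At B3LYP/def2-SVP this step's barrier is 12.1 kcal/mol, at B3LYP-D3(BJ)/def2-SVP 2.2 kcal/mol: a move by -9.9 kcal/mol. In its class the 339 steps computed alike have a median move of -9.6 kcal/mol; between -10.8 kcal/mol and -8.3 kcal/mol fall eight of ten moves: this step lies inside that span. The B3LYP-D3(BJ)/def2-SVP barrier of a next step computed alike is estimated from its B3LYP/def2-SVP barrier by adding the class's median, and 1.3 kcal/mol is the allowance: of the steps counted, eight of ten or more bear that out. Left as it stands, this step's 12.1 kcal/mol at B3LYP/def2-SVP lies 9.9 kcal/mol from its barrier at B3LYP-D3(BJ)/def2-SVP; with the median added the sum reads 2.5 kcal/mol and misses by 0.3 kcal/mol: within the allowance. The 339 steps counted include this step.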